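The dimethoxymethyl member: `COC(OC)[N+:9]([B-:6](F)(F)[CH2:8][CH:2]=[CH2:7])=[CH2:1]>>COC(OC)[N:9]([B:6](F)F)[CH2:1][CH2:7][CH:2]=[CH2:8]`

The (methoxycarbonyl)methyl member: `COC(=O)C[N+:9]([B-:6](F)(F)[CH2:8][CH:2]=[CH2:7])=[CH2:1]>>COC(=O)C[N:9]([B:6](F)F)[CH2:1][CH2:7][CH:2]=[CH2:8]`

As drawn, from left to right, either reaction is a transfer of the allyl group from boron to the imine carbon within the adduct of an allylborane with an imine, over a ring of six, giving an aminoborane.

The single change between the two is the group on N9. The dimethoxymethyl member has a carbon there bearing one hydrogen and two methoxy groups; the (methoxycarbonyl)methyl member has a methylene carrying a methyl ester. Everything else in the two drawings is identical, so one account does for both. In the reactant, N9 is a positively charged imine nitrogen, double-bonded to the methylene carbon C1 and single-bonded to B6. B6 bears the negative charge, two fluorines and the allyl chain C8, C2, C7, with its double bond between C2 and C7. C7-C1 forms and C8-B6 breaks. In the same step, N9-C1 drops to a single bond, C7-C2 drops to a single bond, and C2-C8 rises to a double bond. The varied group is attached at N9, right next to C1, where a bond forms, and B6, where one breaks; N9 has the same three neighbours on both sides of the arrow. Products: aminoboranes with a neutral N9 carrying the varied group, a neutral B6 with its two fluorines, and the four-carbon chain C1, C7, C2, C8, its double bond between C2 and C8.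

A barrier means, for both members, the height above the reactant at its lowest located minimum; the geometries come from the gas phase for both media; two barriers that lie 1.0 kcal/mol or less apart count as too close to call; all barriers here are electronic energies from one level, B3LYP-D3(BJ)/def2-SVP.

In the gas phase the calculation gives 2.4 kcal/mol for the dimethoxymethyl member and 4.4 kcal/mol for the (methoxycarbonyl)methyl member; the dimethoxymethyl member's is the lower by 2.0 kcal/mol.

The dimethoxymethyl member's barrier stands at 2.7 kcal/mol and the (methoxycarbonyl)methyl member's at 5.1 kcal/mol in a conductor-like polarizable continuum model of toluene: the two lie 2.4 kcal/mol apart, and the dimethoxymethyl member has the lower barrier.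

The dimethoxymethyl member's barrier moves by +0.3 kcal/mol from the gas phase to the conductor-like model of toluene, the (methoxycarbonyl)methyl member's by +0.7 kcal/mol; taken as the (methoxycarbonyl)methyl member's barrier less the dimethoxymethyl member's, the gap is +2.0 kcal/mol in the gas phase and +2.4 kcal/mol in the conductor-like model of toluene, a move of 0.4 kcal/mol.

For the 182 pairs counted in this class, which 134 reactions make up, a gap moves by 0.3 kcal/mol in the median where a barrier moves by 1.1 kcal/mol (sizes alone), and by 0.6 kcal/mol or less in eight pairs of ten; of the 117 pairs whose gap is called in the gas phase, the order in the conductor-like model of toluene is the same in 110, the reverse in none and too close to call in 7; the class's count takes in this pair too.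

If a further pair of this class is in question, the gap in the conductor-like model of toluene is estimated as the gap in the gas phase, plus or minus 0.6 kcal/mol in eight cases of ten; the barriers themselves move at least twice as far: 1.1 kcal/mol in the median against 0.3 kcal/mol; none of these numbers says how accurate the continuum model is.

With 0.4 kcal/mol, the move of this pair's gap lies within the allowance of 0.6 kcal/mol; the order of the two holds, with the dimethoxymethyl member the lower in the gas phase as in the conductor-like model of toluene.

How often such an estimate holds was counted on some computed cases of the class; for further cases it may hold less often.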